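How high is the barrier for `CC(=O)N1[CH2:8][CH:2]=[C:3](C(C)C)[CH2:1]1>>CC(=O)n1[cH:8][cH:2][c:3](C(C)C)[cH:1]1.[H][H]`, and how far does that number differ from one level of theory to the next?

Let us start with the bonds. One bond has to be made, H8-H1, and two have to be broken, H8-C8 and C1-H1. Look at where those hydrogens stand: H8 is bonded to C8 and H1 to C1, and C8 and C1 are the two ring carbons joined to the ring nitrogen, which carries the acetyl group. The isopropyl group stands on C3. Reading the right-hand side, C8-C2 gains double-bond character, as does C3-C1, while C2-C3 drops to a single bond. The ring keeps its five atoms.

As drawn, from left to right, this step is a loss of dihydrogen from a five-membered ring (a 1,4-elimination across the ring).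

The saddle point and the minima on both sides were optimised at B3LYP-D3(BJ)/def2-SVP, and every other level here is a single point on those geometries. That leaves three open questions. How high does the saddle point lie? What does each other level give for it? And how far does each value stand from the one at the geometry's own level?

Here the level is B3LYP-D3(BJ)/def2-SVP in the gas phase, energies are told in electronic energy and a barrier is measured from the reactant at its lowest located minimum, save where something else is named. For the geometry's own level, the calculation arrives at a barrier that comes to 58.4 kcal/mol above the reactant at its lowest located minimum, in electronic energy at B3LYP-D3(BJ)/def2-SVP in the gas phase. Change the basis set and there stands a barrier that comes to 61.1 kcal/mol above the reactant at its lowest located minimum, in electronic energy at B3LYP-D3(BJ)/6-31G(d)//B3LYP-D3(BJ)/def2-SVP in the gas phase. Its sibling on that basis set yields a barrier that comes to 62.8 kcal/mol above the reactant at its lowest located minimum, in electronic energy at B3LYP/6-31G(d)//B3LYP-D3(BJ)/def2-SVP in the gas phase. Another functional on that basis set brings a barrier that comes to 63.7 kcal/mol above the reactant at its lowest located minimum, in electronic energy at M06-2X/6-31G(d)//B3LYP-D3(BJ)/def2-SVP in the gas phase. One more functional, on the basis set of the geometry itself, comes with a barrier that comes to 58.1 kcal/mol above the reactant at its lowest located minimum, in electronic energy at PBE0-D3(BJ)/def2-SVP//B3LYP-D3(BJ)/def2-SVP in the gas phase. The remaining level, with a basis set of its own, has a barrier that comes to 63.3 kcal/mol above the reactant at its lowest located minimum, in electronic energy at ωB97X-D/6-311+G(d,p)//B3LYP-D3(BJ)/def2-SVP in the gas phase.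

Now the two ends of the step, in the same order of levels. The geometry's own level assigns a 16.6 kcal/mol reaction energy between the separate, relaxed molecules of the two sides, in electronic energy at B3LYP-D3(BJ)/def2-SVP in the gas phase. The next level has a 17.8 kcal/mol reaction energy between the separate, relaxed molecules of the two sides, in electronic energy at B3LYP-D3(BJ)/6-31G(d)//B3LYP-D3(BJ)/def2-SVP in the gas phase, and the one after it a 16.1 kcal/mol reaction energy between the separate, relaxed molecules of the two sides, in electronic energy at B3LYP/6-31G(d)//B3LYP-D3(BJ)/def2-SVP in the gas phase. Then comes an 18.8 kcal/mol reaction energy between the separate, relaxed molecules of the two sides, in electronic energy at M06-2X/6-31G(d)//B3LYP-D3(BJ)/def2-SVP in the gas phase. The closing pair holds a 20.4 kcal/mol reaction energy between the separate, relaxed molecules of the two sides, in electronic energy at PBE0-D3(BJ)/def2-SVP//B3LYP-D3(BJ)/def2-SVP in the gas phase and a 20.4 kcal/mol reaction energy between the separate, relaxed molecules of the two sides, in electronic energy at ωB97X-D/6-311+G(d,p)//B3LYP-D3(BJ)/def2-SVP in the gas phase.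

That brings us back to the barrier, set against the geometry's own level. Begin with the level that differs in basis set: in electronic energy in the gas phase, the change from B3LYP-D3(BJ)/def2-SVP to B3LYP-D3(BJ)/6-31G(d)//B3LYP-D3(BJ)/def2-SVP raises the barrier, counted from the reactant at its lowest located minimum, by 2.7 kcal/mol. For its sibling, in electronic energy in the gas phase, the change from B3LYP-D3(BJ)/def2-SVP to B3LYP/6-31G(d)//B3LYP-D3(BJ)/def2-SVP raises the barrier, counted from the reactant at its lowest located minimum, by 4.4 kcal/mol. For the other functional on that basis set, in electronic energy in the gas phase, the change from B3LYP-D3(BJ)/def2-SVP to M06-2X/6-31G(d)//B3LYP-D3(BJ)/def2-SVP raises the barrier, counted from the reactant at its lowest located minimum, by 5.3 kcal/mol. On the basis set of the geometry itself, in electronic energy in the gas phase, the change from B3LYP-D3(BJ)/def2-SVP to PBE0-D3(BJ)/def2-SVP//B3LYP-D3(BJ)/def2-SVP moves the barrier, counted from the reactant at its lowest located minimum, by 0.3 kcal/mol: the two values count as about the same. And for the remaining level, in electronic energy in the gas phase, the change from B3LYP-D3(BJ)/def2-SVP to ωB97X-D/6-311+G(d,p)//B3LYP-D3(BJ)/def2-SVP raises the barrier, counted from the reactant at its lowest located minimum, by 4.9 kcal/mol.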